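In `N#C[C:1]1=[CH:10][C@H:8]2[CH2:11][CH2:3][C@@H:5]1[C:9]([N+](=O)[O-])=[C:2]2C(F)(F)F>>N#C[c:1]1[cH:5][c:9]([N+](=O)[O-])[c:2](C(F)(F)F)[cH:8][cH:10]1.[CH2:3]=[CH2:11]`, two bonds have to break, C8-C11 and C5-C3, and what has to be made is a second bond between atoms already joined, as in C3-C11.

As drawn, from left to right, this step is a retro-Diels-Alder loss of an alkene from a bicyclooctadiene to an arene.

The reactant is a bicyclic carbon skeleton with C5 and C8 as its two bridgeheads, and both are drawn as stereocentres. Three bridges link them: C1 and C10 in one, C9 and C2 in another, C3 and C11 in the third. The bridge of C3 and C11 is a pair of methylene groups, and breaking C8-C11 and C5-C3 frees it as ethene, the smaller of the two products, where C3-C11 rises to a double bond.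

C1 bears the cyano group, C9 the nitro group and C2 the trifluoromethyl group, while C5, C8 and C10 each bear one hydrogen.

On the left, C10-C1 and C9-C2 are drawn as double bonds, and C1-C5, C5-C9, C8-C10 and C8-C2 as single bonds. On the right, all six are bonds of a benzene ring and are drawn alike. C5 and C8 are stereocentres on the left only.

The other product is that benzene ring with three substituents. Its trifluoromethyl group stands para to the cyano group, and its nitro group stands ortho to the trifluoromethyl group and meta to the cyano group.

Geometries, harmonic frequencies and energies are all computed at B3LYP-D3(BJ)/def2-SVP in the gas phase; each reaction energy is the difference between the separate, relaxed molecules of the two sides: what the product side has, less what the reactant side has; in this class one molecule becomes two; each species counts as an ideal gas at 1 atm, 298.15 K. For this step the calculation gives a reaction energy of 5.5 kcal/mol in electronic energy and of -10.8 kcal/mol in free energy: its correction is -16.3 kcal/mol. -12.7 kcal/mol is the entropy term by itself: splitting one molecule into two trades vibration for translation and rotation; the remaining -3.6 kcal/mol of the correction comes from zero-point energy and thermal enthalpy. Class aside, over 8,144 computed steps in which one molecule becomes two, none larger than 24 non-hydrogen atoms, the median correction is -15.1 kcal/mol, four in five from -17.1 kcal/mol to -13.3 kcal/mol; for a step whose class is not counted, that gives: electronic reaction energy less 15.1 kcal/mol, margin 2.0 kcal/mol. The margin is too narrow for some kinds of splitting, though, which take off about 18 kcal/mol. Narrowed to this class (149 counted steps) the median correction is -16.5 kcal/mol and four in five fall between -17.0 kcal/mol and -15.8 kcal/mol; the step told here stands inside that range. On a further step of the class the estimate of the reaction energy in free energy is its electronic reaction energy less 16.5 kcal/mol, give or take 0.7 kcal/mol, as far as that range reaches from the median; what the margin covers is the correction's spread, not the error of a reaction energy. This step by the coarser rule: -9.6 kcal/mol, against -10.8 kcal/mol from the calculation, a gap of 1.2 kcal/mol, inside that rule's margin of 2.0 kcal/mol. The class's rule yields 5.5 kcal/mol less 16.5 kcal/mol, that is -11.0 kcal/mol, and leaves 0.2 kcal/mol to the computed -10.8 kcal/mol: inside the class's margin of 0.7 kcal/mol; of the two the class's rule lands nearer.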